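The bonds to make and break stand in the drawing of this reaction: `COC(=O)[C:7]1=[C:4](c2ccc(C#N)cc2)[CH2:6][N:8]=[N:2][CH2:9]1>>COC(=O)[C:7]([C:4](c1ccc(C#N)cc1)=[CH2:6])=[CH2:9].[N:8]#[N:2]`. C6-N8 and C9-N2 break. Those are the two carbon-nitrogen bonds of the ring, and they are the only bonds that go outright. No pair of atoms that starts unbonded ends up bonded, so nothing here is made from scratch; what gets made is extra bond order between atoms already joined. C6-C4 rises to a double bond. C7-C9 rises to a double bond. N2-N8 rises to a triple bond, and that pair leaves as dinitrogen, `N#N`. C4-C7 drops to a single bond.

Now walk round the starting material, `COC(=O)[C:7]1=[C:4](c2ccc(C#N)cc2)[CH2:6][N:8]=[N:2][CH2:9]1`. It is a six-membered ring: C7, C4, C6, N8, N2, C9, and back to C7. C7 carries the methyl ester and C4 carries the cyanophenyl group, and those two carbons share one of the ring's double bonds. N8 and N2 share the other. C6 and C9 are methylene carbons, each bonded to one of the substituted carbons and to one nitrogen.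

Take the two nitrogens out of the ring and the four carbons remain as an open chain, C9, C7, C4, C6, and that chain is the diene `[CH2:9]=[C:7]([C:4](=[CH2:6])c1ccc(C#N)cc1)C(=O)OC`. C6 and C9 end up as its two methylene ends, and the ester and the cyanophenyl group stay on C7 and C4, on neighbouring carbons of the diene. The ester, the benzene ring and the cyano group come through as drawn. One molecule goes in and two come out. How high is the pass between this ring and these two products?

No structure was relaxed in a solvent: each number there rests on single points at the gas-phase geometries and is set against the gas phase; energies are electronic, at B3LYP-D3(BJ)/def2-SVP, the barrier counted from the minimum at the reactant end of the path; 0.5 kcal/mol or less counts as about the same. In the calculation, this step has a barrier of 9.9 kcal/mol in the gas phase. In the conductor-like model acetonitrile raises the barrier by 2.1 kcal/mol and toluene raises it by 1.1 kcal/mol. In SMD acetonitrile raises the barrier by 3.1 kcal/mol and toluene raises it by 1.7 kcal/mol. Between the conductor-like model and SMD the barrier differs most for acetonitrile: by 1.0 kcal/mol, SMD's being the higher. The charges are IAO charges. The labelled atoms are the ring atoms as drawn, C4 and C7 the substituted carbons, C6 and C9 the methylene carbons, N2 and N8 the two nitrogens, and at them C6-N8 and C9-N2 break, C6-C4 and C7-C9 rise to double bonds, N2-N8 rises to a triple bond and C4-C7 drops to a single bond. The labelled atoms bear about as much charge, whatever its sign, at the transition state as at the reactant end of the path. Take 100 steps computed alike whose labelled atoms bear about as much charge, signs aside, at the transition state: acetonitrile in the conductor-like model lowers the barrier in 51 of them, leaves it about the same in 33 and raises it in 16; this step is among the 16 with the higher barrier; in SMD acetonitrile raises this step's barrier.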